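`Clc1cccc([N:9]=[N+:7]=[N-:3])c1.C[C:5]1=[CH:8]C1`

On seeing the two structures, the forecaster thought of a three-atom partner meeting a two-atom partner. It reasoned that the three nitrogens and the two carbons of the double bond would close into a ring through one transition state. The drawn structures show what has to happen: N9-C5 forms and N3-C8 forms, and the product carries the small carbon ring joined to the new ring along C5-C8.

How high would the barrier be? The forecaster reasoned that a double bond inside a three-membered ring should be eager to give up its double-bond character. It expected the carbons of that bond to sit already partway toward their shape in the product. The forecaster concluded that the barrier should be reduced against that of an ordinary alkene, and that the reaction should release a great deal of energy.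

Where on the path would the transition state lie? The forecaster inferred that it should come early, with the forming bonds still long.

Would the two forming distances differ? The forecaster argued that N3, the terminal nitrogen, should be the readier end of the three-nitrogen unit to attack. It pictured C8, which has only a hydrogen, as the more open carbon, so that N3-C8 should be the shorter contact. The forecaster reasoned that N9 has the aryl group and C5 the methyl group, so that N9-C5 should be the longer contact.

Now to the calculation, and to names for the two molecules: partner A is `[N-:3]=[N+:7]=[N:9]c1cccc(Cl)c1`, which bears N3, N7 and N9, and partner B is `C[C:5]1=[CH:8]C1`, which bears C5 and C8. The whole step, with its labels, is `Clc1cccc([N:9]=[N+:7]=[N-:3])c1.C[C:5]1=[CH:8]C1>>C[C@@:5]12C[C@@H:8]1[N:3]=[N:7][N:9]2c1cccc(Cl)c1`. As to the course of the path, the path runs in one stage, and at the saddle point the reacting atoms form a ring of five atoms.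

What are the forming distances there? The optimised saddle point has N9-C5 measuring 2.33 Å at the transition state. The forecast of 2.42 Å for N9-C5 is 0.09 Å longer than the calculated value and counts as a hit. The other contact, between the terminal nitrogen and the carbon with the hydrogen, appears as N3-C8 measuring 2.19 Å. On this second distance, the forecast of 2.20 Å for N3-C8 is 0.01 Å longer than the calculated value and counts as a hit. At the far end of the path the two bonds are complete, with N9-C5 measuring 1.45 Å at the product end of the path and N3-C8 measuring 1.44 Å.

How far have the bonds come at the saddle point? A convention is needed for this: the bond orders are of Wiberg's kind, in the IAO basis, at B3LYP-D3(BJ)/def2-SVP. By that count, N9-C5 has made 21% of its change in bond order at the transition state, and N3-C8 has made 28% of its change in bond order. The mean is stated too: on average the two forming bonds stand at 25% of their change in bond order. The double bond of the small ring is still there with a bond order of 1.58 for C5-C8. That brings up the place of the saddle point on the path: the blind forecast that the transition state would be early holds: this is an early transition state.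

What does it cost to bring the partners into shape? Before any energy, the convention: energies are given in enthalpy at ωB97M-V/def2-TZVP//B3LYP-D3(BJ)/def2-SVP in the gas phase, unless something else is named, and a barrier is counted from the separated molecules. Splitting the climb into its parts, the 16.0 kcal/mol of electronic energy to distort partner A, the 6.4 kcal/mol of electronic energy to distort partner B and the electronic interaction energy of -13.4 kcal/mol between them add up to the barrier of 9.0 kcal/mol in electronic energy above the separated molecules at B3LYP-D3(BJ)/def2-SVP in the gas phase.

What does the surrounding medium do? In the calculation, going from the gas phase to the SMD (solvation model based on density) continuum model of toluene at B3LYP-D3(BJ)/def2-SVP, in electronic energy, moves the barrier, counted from the separated molecules, by 0.2 kcal/mol, which counts as about the same. For the other solvent, going from the gas phase to the SMD (solvation model based on density) continuum model of acetonitrile at B3LYP-D3(BJ)/def2-SVP, in electronic energy, moves the barrier, counted from the separated molecules, by 0.3 kcal/mol, which counts as about the same.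

What lies on the product side? Ring closure ends at a reaction energy of -51.4 kcal/mol in enthalpy between the separate, relaxed molecules of the two sides at ωB97M-V/def2-TZVP//B3LYP-D3(BJ)/def2-SVP in the gas phase.

And how high is the barrier itself? With the geometry's own functional one obtains a barrier in enthalpy above the separated molecules at B3LYP-D3(BJ)/def2-SVP in the gas phase that comes to 9.4 kcal/mol. The reference treatment yields a barrier in enthalpy above the separated molecules at ωB97M-V/def2-TZVP//B3LYP-D3(BJ)/def2-SVP in the gas phase that comes to 15.2 kcal/mol. The blind forecast of 11.5 kcal/mol for the barrier in enthalpy above the separated molecules at ωB97M-V/def2-TZVP//B3LYP-D3(BJ)/def2-SVP in the gas phase lies 3.7 kcal/mol under the calculated value.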